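Read from the structures in `C[SiH:7](C)[CH2:8]/[CH:4]=[CH:5]/c1ccc([N+](=O)[O-])cc1>>C[SiH:7](C)[C@@H:5](c1ccc([N+](=O)[O-])cc1)[CH:4]=[CH2:8]`, the silicon atom Si7 carries two methyl groups and one hydrogen, and its fourth bond runs to the methylene carbon C8. The step drawn here, read from left to right, is a 1,3-silyl shift of an allylsilane.

In the reactant, C8 bears two hydrogens and is joined on its other side to C4. C4 carries one hydrogen and stands in a double bond to C5. C5 carries one hydrogen and a benzene ring, and that ring bears a nitro group para to C5. Across the double bond, C8 on one end and the ring on the other are drawn trans. The reactant is thus a dimethylsilane whose remaining carbon substituent is a three-carbon chain ending in the nitrophenyl ring. Four atoms take part in the bond changes as drawn: Si7, C8, C4 and C5. The two methyl groups, the hydrogen on silicon and the nitrophenyl ring keep their bonds throughout.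

One bond to silicon forms and one breaks in this step. The new bond Si7-C5 forms at the carbon that bears the ring, and Si7-C8 breaks at the methylene end. Within the chain, C8-C4 rises to a double bond and C4-C5 drops to a single bond. No ring opens or closes. The product has a terminal vinyl group, and C5 now bears silicon, the nitrophenyl ring, the vinyl group and one hydrogen: four different substituents, making C5 a stereocentre, drawn as a single enantiomer.

Barriers from the reactant at its lowest located minimum, in electronic energy, in the gas phase, on geometries optimised at B3LYP-D3(BJ)/def2-SVP. +0.7 kcal/mol: by so much this step's barrier moves from B3LYP-D3(BJ)/def2-SVP, 45.6 kcal/mol, to ωB97M-V/def2-TZVP, 46.3 kcal/mol. Over 34 steps of the class, computed alike, that change has a median of -1.7 kcal/mol; its middle eight tenths run from -2.7 kcal/mol to -0.1 kcal/mol: this step lies over the upper end of that span. The barrier at B3LYP-D3(BJ)/def2-SVP with the class's median added came within 1.6 kcal/mol of the barrier at ωB97M-V/def2-TZVP in eight of ten or more of these steps: allow for as much on a next step of the class. Held against this step: the sum, 43.9 kcal/mol, lies 2.4 kcal/mol from the barrier at ωB97M-V/def2-TZVP, 46.3 kcal/mol: outside the allowance.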